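I start with the drawing. The ring of `CN(C)[c:2]1nc[cH:7][n:3][n:1]1` has six atoms, three of them nitrogen. A dimethylamino group sits on C2, and C2 is bonded to N1. C7 carries a hydrogen and is bonded to N3. N3 and N1 are neighbours. The alkyne `c1cncc([C:9]#[CH:5])c1` carries a pyridine ring on C9 and a hydrogen on C5.

I write the whole step down: `CN(C)[c:2]1nc[cH:7][n:3][n:1]1.c1cncc([C:9]#[CH:5])c1>>CN(C)[c:2]1nc[cH:7][cH:5][c:9]1-c1cccnc1.[N:3]#[N:1]`. Two bonds form: C2-C9 and C7-C5. Two bonds break: C2-N1 and N3-C7. N1 and N3 end up in `N#N`.

What is open? How high is the climb to the saddle point? What happens to that number when I change the kind of energy? And from where do I count it?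

The step drawn here, read from left to right, is a Diels-Alder reaction of a triazine or pyridazine with an alkyne in which dinitrogen leaves in the same kinetic step. From the saddle point the path followed at this level leads down to the aromatic ring and dinitrogen and passes the bicyclic adduct's geometry without stopping at a minimum.

I need an energy now. The level is ωB97M-V/def2-TZVP//B3LYP-D3(BJ)/def2-SVP in the gas phase, the energies are given in electronic energy and a barrier is counted from the separated molecules, unless something else is named.

I begin with the bare electronic energy. The calculation gives the step a barrier of 24.8 kcal/mol at ωB97M-V/def2-TZVP//B3LYP-D3(BJ)/def2-SVP in the gas phase, in electronic energy, above the separated molecules.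

Zero-point energy is the vibrational energy that a molecule keeps even at absolute zero. With that term included, the step has a barrier of 26.0 kcal/mol at ωB97M-V/def2-TZVP//B3LYP-D3(BJ)/def2-SVP in the gas phase, in electronic energy with zero-point energy, above the separated molecules.

Enthalpy is my next stop, and there I find a barrier of 25.2 kcal/mol at ωB97M-V/def2-TZVP//B3LYP-D3(BJ)/def2-SVP in the gas phase, in enthalpy, above the separated molecules.

Now free energy, treated as harmonic. The step has a barrier of 40.5 kcal/mol at ωB97M-V/def2-TZVP//B3LYP-D3(BJ)/def2-SVP in the gas phase, in free energy (harmonic, 1 atm), above the separated molecules.

I change the treatment of the low modes and get a barrier of 40.9 kcal/mol at ωB97M-V/def2-TZVP//B3LYP-D3(BJ)/def2-SVP in the gas phase, in free energy (low modes after Grimme, 1 atm), above the separated molecules.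

The standard state is the last thing I change. I arrive at a barrier of 39.0 kcal/mol at ωB97M-V/def2-TZVP//B3LYP-D3(BJ)/def2-SVP in the gas phase, in free energy (low modes after Grimme, 1 M), above the separated molecules. The harmonic treatment in that state has a barrier of 38.6 kcal/mol at ωB97M-V/def2-TZVP//B3LYP-D3(BJ)/def2-SVP in the gas phase, in free energy (harmonic, 1 M), above the separated molecules.

Now the starting point. The two partners also form a complex at the reactant end of the path. The computed step has a barrier of 31.9 kcal/mol at ωB97M-V/def2-TZVP//B3LYP-D3(BJ)/def2-SVP in the gas phase, in electronic energy, above the complex of the two partners.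

How far apart do the two zeros lie? Counted from the complex of the two partners the barrier in electronic energy at B3LYP-D3(BJ)/def2-SVP in the gas phase is 9.3 kcal/mol higher than counted from the separated molecules. The depth of the complex is no sharp number here: in a double-zeta basis close partners borrow each other's basis functions, and that lowers both the complex and the transition state by a few kcal/mol against the separated molecules.

Where does the step lead? The path has a reaction energy of -82.4 kcal/mol at B3LYP-D3(BJ)/def2-SVP in the gas phase, in electronic energy, between the minima at the two ends of the path. The step has a reaction energy of -87.9 kcal/mol at ωB97M-V/def2-TZVP//B3LYP-D3(BJ)/def2-SVP in the gas phase, in electronic energy, between the minima at the two ends of the path.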